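`CC[C@@:6]1(c2ccccc2Cl)[CH2:7][C:1](=O)[O:3]1>>CC[C:6](c1ccccc1Cl)=[O:3].O=[C:1]=[CH2:7]`

`CC[C@@:6]1(c2cc(F)cc(F)c2)[CH2:7][C:1](=O)[O:3]1>>CC[C:6](c1cc(F)cc(F)c1)=[O:3].O=[C:1]=[CH2:7]`

As drawn, from left to right, either reaction is a [2+2] cycloreversion of a beta-lactone to a ketene and a carbonyl compound.

What stays the same in the 2-chlorophenyl member and the 3,5-difluorophenyl member is the core of the reactant: a four-membered lactone ring with an ethyl group and an aryl group on one ring carbon. The ring runs from the quaternary carbon C6 through the methylene carbon C7 to the carbonyl carbon C1, then through the ring oxygen O3 back to C6. C1 also bears a carbonyl oxygen outside the ring, and that double bond is drawn unchanged in the ketene. In both reactions the ring comes apart at two opposite sides: C7-C6 breaks and O3-C1 breaks, and no bond forms between atoms that were previously unconnected. The two ring bonds that remain each become double bonds. C6-O3 rises to a double bond, the carbonyl group of a ketone, and C7-C1 rises to a double bond, the carbon-carbon bond of ketene. The products are therefore two separate molecules in each case: ketene, identical for both members, and an ethyl aryl ketone that retains the ethyl and aryl groups on C6.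

The one group that is changed is the aryl group on C6, which sits directly on an atom of the breaking bond C7-C6. In the 2-chlorophenyl member, this phenyl ring has one chlorine, on the ring carbon adjacent to the carbon attached to C6. In the 3,5-difluorophenyl member, it has two fluorines, each separated from that attachment carbon by one ring carbon. No bond of the aryl group is among those drawn as changing.

One set of geometries, from B3LYP-D3(BJ)/def2-SVP, serves both kinds of energy, and the harmonic frequencies come from there too; both members' barriers are counted from the reactant at its lowest located minimum; which barrier is the lower is said only for gaps over 1.0 kcal/mol; the level B3LYP-D3(BJ)/def2-SVP and the gas phase hold for every barrier here; a free energy here means 298.15 K and an ideal gas at 1 atm for every molecule.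

The 2-chlorophenyl member comes to a barrier of 51.0 kcal/mol in electronic energy, the 3,5-difluorophenyl member to one of 49.1 kcal/mol: the 3,5-difluorophenyl member has the lower one, by 1.9 kcal/mol.

In free energy one finds a barrier of 47.4 kcal/mol for the 2-chlorophenyl member and of 46.0 kcal/mol for the 3,5-difluorophenyl member; between the two lies a gap of 1.4 kcal/mol, the 3,5-difluorophenyl member being the lower.

With the change of the kind of energy the 2-chlorophenyl member's barrier moves by -3.6 kcal/mol and the 3,5-difluorophenyl member's by -3.1 kcal/mol; with its sign, as the 3,5-difluorophenyl member's barrier less the 2-chlorophenyl member's, the gap reads -1.9 kcal/mol and then -1.4 kcal/mol: a move of 0.5 kcal/mol.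

Among 170 counted pairs that 138 reactions of the class form, a gap moves by 0.5 kcal/mol in the median where a barrier moves by 3.4 kcal/mol (sizes alone), and by 0.8 kcal/mol or less in eight pairs of ten; 129 of the pairs have a gap that is called in electronic energy: in free energy the order is kept in 115 of these, turned round in none and too close to call in 14; this pair is among those counted.

Should a further pair of this class come up, what the gap is in electronic energy serves as the estimate in free energy, and 0.8 kcal/mol is what eight of ten keep within; a single barrier is another matter: its median move, 3.4 kcal/mol, is at least twice the gap's, 0.5 kcal/mol; none of these numbers says how accurate the harmonic treatment is.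

With 0.5 kcal/mol, the move of this pair's gap lies within the 0.8 kcal/mol that eight of ten keep; the 3,5-difluorophenyl member has the lower barrier in electronic energy and in free energy alike: the order holds.

How often such an estimate holds was counted on some computed cases of the class; for further cases it may hold less often.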